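In `CCC(=O)c1ccc[c:7]([C:5](=O)[N:6]=[N+:8]=[N-:2])c1` the reacting atoms, apart from C7, all belong to one substituent of a benzene ring. The ring carbon C7 bears the carbonyl carbon C5, and C5 holds its oxygen and N6. N6 begins a chain of three nitrogens, N6, N8 and N2, with a formal positive charge on N8 and a formal negative charge on N2. A propanoyl group stands meta to C7 on the same ring and carries none of the reacting atoms.

The step as drawn is `CCC(=O)c1ccc[c:7]([C:5](=O)[N:6]=[N+:8]=[N-:2])c1>>CCC(=O)c1ccc[c:7]([N:6]=[C:5]=O)c1.[N:8]#[N:2]`.

The step drawn here, read from left to right, is a Curtius rearrangement.

Comparing the two sides, C7-N6 forms, while C7-C5 and N6-N8 break. C5-N6 rises to a double bond, and N8-N2 ends as the triple bond of dinitrogen. The aryl ring must therefore pass from C5 to N6, and the two outer nitrogens must part from N6. Two questions can be put to these structures: how these changes are shared out at the saddle point, and how high that saddle point stands. Lengths will be read beside bond orders, and charges are IAO charges and bond orders are Wiberg bond orders in the IAO basis, at B3LYP-D3(BJ)/def2-SVP.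

The forecaster reasoned that expulsion of a very stable dinitrogen molecule would be the driving force. It expected N6-N8 to be clearly stretched at the transition state. The forecaster thought that the electron deficiency left at N6 would then pull the aryl group across. C7-C5 would be only beginning to lengthen, with C7 bridging C5 and N6. The forecaster concluded that the loss of dinitrogen would stand further along toward its product state than the cleavage of C7-C5. The ketone at the meta position was expected to withdraw electron density inductively and to reduce the migratory aptitude of the aryl group slightly.

The path opens with N6-N8 at 1.24 Å at the reactant end of the path and C7-C5 at 1.49 Å. The saddle point shows C7-N6 at 2.12 Å and C7-C5 at 1.56 Å and N6-N8 at 1.77 Å at the transition state. Turning to the breaking nitrogen bond, the forecast of 1.65 Å for N6-N8 came out 0.12 Å too short, which counts as a hit. For the carbon-carbon distance, the forecast of 1.75 Å for C7-C5 came out 0.19 Å too long.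

How far has each bond moved by then? The bond order of N6-N8 at the transition state, 0.51, is smaller than that of C7-C5, 0.80. N6-N8 stands at 65% of its change in bond order at the transition state, C7-C5 stands at 22% of its change in bond order and C7-N6 stands at 16% of its change in bond order. The blind forecast that N6-N8 would be further along than C7-C5 at the transition state holds: at the transition state, C7-C5 is less advanced than N6-N8. At the transition state, C7-N6 is less advanced than N6-N8. Along the path N6-N8 changes before C7-C5, and along the path N6-N8 changes before C7-N6.

Where, then, does the saddle point lie between the two ends? On average the three forming and breaking bonds stand at 34% of their change in bond order at the transition state, and the saddle point is early. The path runs in one stage.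

The height of the step comes next. What follows is free energy (low modes after Grimme, 1 M) at ωB97M-V/def2-TZVP on geometries from B3LYP-D3(BJ)/def2-SVP in the gas phase wherever nothing else is named, with each barrier counted from the reactant at its lowest located minimum. Keeping the structures of the saddle point and of the minima on both sides as B3LYP-D3(BJ)/def2-SVP gave them, the barrier in free energy (low modes after Grimme, 1 M) above the reactant at its lowest located minimum in the gas phase is 37.1 kcal/mol at B3LYP-D3(BJ)/def2-SVP, 31.5 kcal/mol at B3LYP/6-31G(d), 33.9 kcal/mol at M06-2X/6-31G(d), 35.3 kcal/mol at PBE0-D3(BJ)/def2-TZVP and 28.0 kcal/mol at ωB97M-V/def2-TZVP. The blind forecast of 27.0 kcal/mol for the barrier in free energy (low modes after Grimme, 1 M) above the reactant at its lowest located minimum at ωB97M-V/def2-TZVP//B3LYP-D3(BJ)/def2-SVP in the gas phase came out 1.0 kcal/mol too low, which counts as a hit.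

For the product side, the calculation gives a reaction energy in free energy (low modes after Grimme, 1 M) between the separate, relaxed molecules of the two sides at ωB97M-V/def2-TZVP//B3LYP-D3(BJ)/def2-SVP in the gas phase that comes to -63.8 kcal/mol.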